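The forecaster in this case could see the two structures, the bonds that change, the level, the medium and the question put to it; it could see no energy, no distance and no bond order from the calculation. The step as drawn is `O=[N+]([O-])/[C:2]([CH3:6])=[CH:4]/[CH:8]=[O:1]>>O=[N+]([O-])[C:2](=[CH2:6])/[CH:4]=[CH:8]\[OH:1]`. The step drawn here, read from left to right, is a [1,5] sigmatropic shift of hydrogen from a methyl group, cis to the carbonyl group, to the oxygen of an enone or enal, giving a dienol. In the reactant, C2 carries the nitro group and the methyl carbon C6, and it is double-bonded to C4; C4 is joined to C8, the aldehyde carbon, which is double-bonded to O1. The drawing has H6-C6 break and H6-O1 form. In the same step C6-C2 rises to a double bond, C2-C4 drops to a single bond, C4-C8 rises to a double bond and C8-O1 drops to a single bond. In the product, C6 is a methylene end on C2 and O1 carries the former H6 as a hydroxyl group. The whole change takes place within one molecule, and the nitro group stays on C2 on both sides. Three questions can be put to these structures: how high the barrier is, how long the two bonds to H6 are at the transition state, and where along the path that transition state stands.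

On the barrier, the forecaster reasoned that the strength of the carbon-hydrogen bond would work against the shift. The nitro group on C2 should help, it argued, on the mistaken premise that this group could take up the negative charge expected to build on C6 as H6 departed with partial proton character; such a charge delocalises to C4 and O1, and the nitro group can stabilise it only inductively. The forecaster judged the carbonyl oxygen a good acceptor for such a hydrogen. It concluded that the barrier would lie somewhat below that of a plain hydrocarbon shift. On the transition state, the forecaster reasoned that the dienol would lie above the reactant because a carbon-oxygen double bond would be traded for a carbon-carbon double bond and an oxygen-hydrogen bond. The forecaster reasoned that this energy difference would pull the transition state toward the product side. H6-C6 should then be clearly stretched past its normal length, and H6-O1 should be close to a somewhat elongated hydroxyl bond. The forecaster guessed a length for each of these two bonds and concluded that the transition state would be late.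

The calculation can now be taken one item at a time, and the height of the step is the first item. Here the level is ωB97M-V/def2-TZVP//B3LYP-D3(BJ)/def2-SVP in the gas phase, energies are told in electronic energy with zero-point energy and a barrier is measured from the reactant at its lowest located minimum, save where something else is named. The calculation puts that height at a 28.4 kcal/mol barrier in electronic energy with zero-point energy above the reactant at its lowest located minimum at ωB97M-V/def2-TZVP//B3LYP-D3(BJ)/def2-SVP in the gas phase. The blind forecast of 32.0 kcal/mol for the barrier in electronic energy with zero-point energy above the reactant at its lowest located minimum at ωB97M-V/def2-TZVP//B3LYP-D3(BJ)/def2-SVP in the gas phase proved 3.6 kcal/mol too high. The energy balance of the step is an 8.0 kcal/mol reaction energy in electronic energy with zero-point energy between the reactant and the product, each at its lowest located minimum at ωB97M-V/def2-TZVP//B3LYP-D3(BJ)/def2-SVP in the gas phase. The path has a single stage.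

The distances come next, starting with the bond that H6 gives up. The reactant has H6-C6 measuring 1.10 Å at the reactant end of the path. The optimised transition state has H6-C6 measuring 1.39 Å at the transition state. The forecast of 1.40 Å for H6-C6 proved 0.01 Å too long, which counts as a hit. The oxygen side is the second distance to examine. The product has H6-O1 measuring 0.97 Å at the product end of the path. The optimised transition state shows H6-O1 measuring 1.25 Å at the transition state. The forecast of 1.20 Å for H6-O1 proved 0.05 Å too short, which counts as a hit.

The remaining question concerns where the transition state stands along the path. By bond order is meant the Wiberg bond order in the IAO basis, by charge the IAO charge, at B3LYP-D3(BJ)/def2-SVP. In the carbon chain, the transition state has a bond order of 1.38 for C6-C2 at the transition state and a bond order of 1.41 for C2-C4. Toward the oxygen end it has a bond order of 1.35 for C4-C8 and a bond order of 1.47 for C8-O1. Around H6 it has a bond order of 0.42 for H6-C6 and a bond order of 0.42 for H6-O1. H6-C6 has made 55% of its change in bond order, and H6-O1 has made 51% of its change in bond order. H6-C6 and H6-O1 are about equally far along at the transition state. On average the two forming and breaking bonds stand at 53% of their change in bond order at the transition state. The blind forecast that the transition state would be late does not hold: this is a central transition state.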